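`N#CC/[C:2](=[CH:1]\COC[CH:4]=[CH2:9])[CH:6]=[CH2:3]`

A: Start with the groups on the reacting atoms. C2 carries a cyanomethyl group and a vinyl group made of C6 and C3. C2 is double-bonded to C1, and C1 carries a tether: a methylene, an oxygen and a second methylene, which ends at C4. C4 and C9 are the two carbons of a terminal double bond.

B: And the step as drawn?

A: `N#CC/[C:2](=[CH:1]\COC[CH:4]=[CH2:9])[CH:6]=[CH2:3]>>N#CC[C:2]1=[CH:6][CH2:3][CH2:9][C@H:4]2COC[C@H:1]21`

B: Which bonds change?

A: C1-C4 forms and C3-C9 forms. C2-C6 rises to a double bond. C1-C2 drops to a single bond, C6-C3 drops to a single bond and C4-C9 drops to a single bond. The product has a six-membered carbon ring fused to a five-membered ring that holds the oxygen, and the cyanomethyl group stays on C2.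

B: What kind of step is that?

A: As drawn, from left to right, this step is an intramolecular Diels-Alder reaction.

B: Where do the structures come from?

A: The saddle point and the minima on both sides were optimised at B3LYP-D3(BJ)/def2-SVP, and every other level is a single point on those geometries. At the saddle point, the ring fusion is cis.

B: Then two questions are open. How high is the barrier at each level, and how far does each number lie from that of the optimisation level?

A: Energies are given in electronic energy at B3LYP-D3(BJ)/def2-SVP in the gas phase and a barrier is counted from the reactant at its lowest located minimum, unless something else is named. The calculation gives a 20.7 kcal/mol barrier in electronic energy above the reactant at its lowest located minimum at B3LYP-D3(BJ)/def2-SVP in the gas phase.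

B: Now the single points, one at a time.

A: The first of them gives a 24.0 kcal/mol barrier in electronic energy above the reactant at its lowest located minimum at M06-2X/def2-TZVP//B3LYP-D3(BJ)/def2-SVP in the gas phase.

B: And the next?

A: Next comes a 25.1 kcal/mol barrier in electronic energy above the reactant at its lowest located minimum at ωB97X-D/6-311+G(d,p)//B3LYP-D3(BJ)/def2-SVP in the gas phase.

B: The last one?

A: That single point yields a 25.8 kcal/mol barrier in electronic energy above the reactant at its lowest located minimum at ωB97X-D/def2-TZVP//B3LYP-D3(BJ)/def2-SVP in the gas phase.

B: What about the product, set against the reactant?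

A: The optimisation level has a reaction energy of -39.3 kcal/mol in electronic energy between the reactant and the product, each at its lowest located minimum at B3LYP-D3(BJ)/def2-SVP in the gas phase. The first single point has a reaction energy of -40.6 kcal/mol in electronic energy between the reactant and the product, each at its lowest located minimum at M06-2X/def2-TZVP//B3LYP-D3(BJ)/def2-SVP in the gas phase. The second has a reaction energy of -44.3 kcal/mol in electronic energy between the reactant and the product, each at its lowest located minimum at ωB97X-D/6-311+G(d,p)//B3LYP-D3(BJ)/def2-SVP in the gas phase. The third has a reaction energy of -43.6 kcal/mol in electronic energy between the reactant and the product, each at its lowest located minimum at ωB97X-D/def2-TZVP//B3LYP-D3(BJ)/def2-SVP in the gas phase.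

B: Back to the barrier. What is the shift at each level, in the same order?

A: Set against B3LYP-D3(BJ)/def2-SVP, M06-2X/def2-TZVP//B3LYP-D3(BJ)/def2-SVP raises the barrier, counted from the reactant at its lowest located minimum, by 3.3 kcal/mol; both barriers are in electronic energy in the gas phase.

B: The second?

A: Set against B3LYP-D3(BJ)/def2-SVP, ωB97X-D/6-311+G(d,p)//B3LYP-D3(BJ)/def2-SVP raises the barrier, counted from the reactant at its lowest located minimum, by 4.4 kcal/mol; both barriers are in electronic energy in the gas phase.

B: And the third?

A: Set against B3LYP-D3(BJ)/def2-SVP, ωB97X-D/def2-TZVP//B3LYP-D3(BJ)/def2-SVP raises the barrier, counted from the reactant at its lowest located minimum, by 5.1 kcal/mol; both barriers are in electronic energy in the gas phase.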